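`CC/[CH:3]=[N+:6](/C)[O-:8].[CH2:1]=[S:5]`

Two bonds have to be made here, C3-S5 and O8-C1, and you can read both off the reaction as drawn: `CC/[CH:3]=[N+:6](/C)[O-:8].[CH2:1]=[S:5]>>CC[C@@H:3]1[N:6](C)[O:8][CH2:1][S:5]1`. As drawn, from left to right, this step is a 1,3-dipolar cycloaddition of a nitrone to a thiocarbonyl group.

Start with the molecule on the left. What does C3 carry? An ethyl group and one hydrogen, and it is joined by a double bond to N6. What sits on N6? A methyl group and O8, with a formal positive charge on N6 and a formal negative charge on O8. Now take the molecule on the right. C1 is a methylene carbon, joined by a double bond to S5, and there is nothing else to it. So the left molecule brings C3 and O8 as its two ends, with N6 between them, and the right molecule brings S5 and C1.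

What happens to the double bonds in the drawing? C3-N6 drops to a single bond, and S5-C1 drops to a single bond. What becomes of the formal charges? The product as drawn carries none.

And what comes out? A ring of five atoms. Go round it and you meet C3, S5, C1, O8 and N6, then C3 again. N6 keeps its methyl group and C3 keeps its ethyl group, and C3 is now a stereocentre.

The drawing has told you which atoms end up where. For heights and positions along the path you turn to the calculation. What follows is electronic energy at B3LYP-D3(BJ)/def2-SVP in the gas phase wherever nothing else is named, with each barrier counted from the complex of the two partners. By bond order is meant the Wiberg bond order in the IAO basis.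

Now follow the path from the reactant end. Where does the transition state lie? The transition state comes at 32% of the stretch of the path in which the bonds change. Put your eye on C3-S5 and O8-C1 at that saddle point: at 32% of the stretch of the path in which the bonds change the electronic energy at B3LYP-D3(BJ)/def2-SVP in the gas phase is 1.4 kcal/mol above the complex of the two partners, with C3-S5 at 2.63 Å (bond order 0.25), O8-C1 at 2.03 Å (0.38).

How high is the barrier, then? You get a barrier of 1.4 kcal/mol in electronic energy above the complex of the two partners at B3LYP-D3(BJ)/def2-SVP in the gas phase, and beside it a barrier of 2.3 kcal/mol in electronic energy above the complex of the two partners at ωB97M-V/def2-TZVP//B3LYP-D3(BJ)/def2-SVP in the gas phase.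

And how far have the two forming bonds changed at this transition state? The two forming bonds have made 26% of their change in bond order at the transition state, on average: by that measure (under 40% early, over 60% late) it is early; where it lies on the way, in per cent of the stretch, is another measure. The path has a single stage.

Now look at C3 and S5 once more, and at O8 and C1: at 75% of the stretch of the path in which the bonds change the electronic energy at B3LYP-D3(BJ)/def2-SVP in the gas phase is 9.3 kcal/mol below the complex of the two partners, with C3-S5 at 2.27 Å (bond order 0.67), O8-C1 at 1.52 Å (0.86). At 75% of that stretch the path is not yet at its end: the energy there lies 11.4 kcal/mol above the minimum at the product end of the path. The calculation gives a reaction energy of -20.7 kcal/mol in electronic energy between the minima at the two ends of the path at B3LYP-D3(BJ)/def2-SVP in the gas phase.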